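Faced with `[C@H]1([OH:9])[C@H](S[C@H](SC)[C@@H]([C@H]1O)O)C.O=[C:2](C(C)C)[n+:3]1ccc(cc1)N1CCCC1.[C:8](C(C)C)(=O)[O-:6]>>[C@@H]1([C@@H]([O:9][C:2](=O)C(C)C)[C@@H](C)S[C@@H]([C@@H]1O)SC)O.C(C)([C:8]([OH:6])=O)C.C1CN(CC1)c1cc[n:3]cc1`, the forecaster reasoned that the isobutyrate should hold the proton on O9 while O9 bonds to the carbonyl carbon C2, and that N3 should eventually leave. The forecaster had the drawings, the bonds that change, the method and the questions, but no number.

The substrate is a six-membered ring with one sulfur in it, and it carries a methylthio group, a methyl group and three hydroxyl groups. The reacting hydroxyl, O9-H9, stands on the ring carbon next to the one with the methyl group. In the isobutyryl pyrrolidinopyridinium, C2 is bonded to the ring nitrogen N3, which bears the positive charge. The isobutyrate has its negative charge drawn on O6. As drawn, O9-C2 forms, H9-O6 forms, C2-N3 breaks and O9-H9 breaks. What happens here is an acyl transfer from an acyl pyridinium ion to an alcohol, with a carboxylate taking the proton.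

The forecaster pictured the reactants as a tight ion pair in the gas phase, with the carboxylate on the hydroxyl group and close to the cationic acyl unit. It reasoned that Coulomb attraction would hold that pair strongly and that the step would have to partly disrupt it. The forecaster argued that the pyrrolidino group would donate strongly into the ring. It reasoned that this would temper the electrophilicity of C2 and make the pyridine a poorer leaving group. It thought the isopropyl group and the neighbours of the hydroxyl would raise the barrier too. Against that, the forecaster expected a strong driving force from charge neutralisation because the ion pair would collapse to neutral products. Neighbouring hydroxyl groups could lend some support to the developing charge. From that balance the forecaster inferred a figure for the barrier.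

For the transition state the forecaster pictured addition of O9 to C2 with the proton in flight. It reasoned that a free alkoxide would be more basic than the carboxylate. It argued that O9 would be bonding to the cationic carbon and would become strongly acidic as it attacked. The forecaster concluded that the proton should lie past the midpoint and closer to O6, with O9-H9 stretched and H9-O6 short in an asymmetric arrangement.

Now to the calculation. Both energies and geometries were produced by OrbMol v2, a neural network potential. The potential was built to copy ωB97M-V with def2-TZVPD. A small network taught on like steps at the potential's target DFT level adjusted the electronic energies and left the geometries unchanged. Gas-phase electronic energy is meant, measured from the path's first minimum; in that minimum the molecules lie together as a single complex.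

How high is the step? The computation returns a 17.1 kcal/mol barrier. The blind forecast of 11.0 kcal/mol for the barrier proved 6.1 kcal/mol too low. The step as a whole comes with a -8.6 kcal/mol reaction energy between the two end minima, the products staying together as one complex. A single conformer and arrangement of the partners was followed, and a lower one may exist.

Next, the acyl carbon. The bond to the pyridine nitrogen shows C2-N3 of length 1.46 Å in the path's first minimum and C2-N3 at 1.54 Å in the transition structure. The new carbon-oxygen bond appears with O9-C2 measuring 1.37 Å in the path's last minimum and O9-C2 at 1.93 Å in the transition state.

The Wiberg bond orders are those of GFN2-xTB. Around the acyl carbon the computed structure shows an O9-C2 bond order of 0.33 at the saddle point and a C2-N3 bond order of 0.80. Around the proton there stand an O9-H9 bond order of 0.33 and an H9-O6 bond order of 0.49. The carboxylate group shows a C8-O6 bond order of 1.30.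

Last come the proton distances. On the hydroxyl side the computed structures have O9-H9 measuring 0.98 Å at the reactant end of the path and O9-H9 at 1.26 Å in the transition structure. The guess of 1.30 Å for O9-H9 proved 0.04 Å too long. On the carboxylate side they have H9-O6 at 0.98 Å at the end of the path and H9-O6 at 1.16 Å at the transition state. The guess of 1.13 Å for H9-O6 turned out 0.03 Å too short. The electronic energies hold no zero-point energy, while a hydrogen moves in this step. Not drawn is a hydrogen bond at all three points, from a hydroxyl hydrogen that stays on its atom to an oxygen (one bond from C8). Not drawn is a hydrogen bond at the start, from a hydroxyl hydrogen of the substrate that stays on its atom to a carboxylate oxygen of the isobutyrate (one bond from C8). At the end of this path the pyridine has left the carbon; a shallow tetrahedral adduct on the way is not ruled out at the reference level.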